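How high is the barrier of this step, if one saddle point can be quoted as several different numbers?

Start with the structures, before any energy: `CC(C)(C)[C:2]#[N+:6][CH2-:1].C1CC1[C:5]#[CH:4]>>CC(C)(C)[C:2]1=[N:6][CH2:1][C:5](C2CC2)=[CH:4]1`. On the left, C2 carries a tert-butyl group and is bonded to N6, which bears the formal positive charge. C1 is a methylene end on N6, with the formal negative charge. In the other molecule, C4 is the terminal alkyne carbon with its one hydrogen, and C5 carries a cyclopropyl group. Two bonds form, C2-C4 and C1-C5. The product `CC(C)(C)C1=NCC(C2CC2)=C1` holds a five-membered ring.

The step drawn here, read from left to right, is a 1,3-dipolar cycloaddition of a nitrile ylide to an alkyne.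

Now take the blind forecast, made from the structures alone. The forecaster reasoned that a nitrile ylide was a nucleophilic dipole that should react quickly even with an unactivated alkyne. It expected the cyclopropyl group to neither activate nor deactivate the alkyne much. The forecaster assumed that bending the linear ylide would be the main cost and that this cost would stay modest. One would expect a strongly downhill step overall, since two sigma bonds should replace the dipole and one alkyne pi bond. The forecaster argued that nitrile ylides were among the least stabilized dipoles and that this should add to the driving force.

Next we fix what the word barrier refers to. Unless something else is named, barriers are counted from the separated molecules and given in electronic energy, in the gas phase, at ωB97M-V/def2-TZVP//B3LYP-D3(BJ)/def2-SVP.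

On that footing, the calculation places the saddle point at a barrier of 9.0 kcal/mol at ωB97M-V/def2-TZVP//B3LYP-D3(BJ)/def2-SVP in the gas phase, in electronic energy, above the separated molecules. The blind forecast of 10.0 kcal/mol for the barrier in electronic energy above the separated molecules at ωB97M-V/def2-TZVP//B3LYP-D3(BJ)/def2-SVP in the gas phase was 1.0 kcal/mol too high, which counts as a hit.

Let us now go through the kinds of energy in turn. Zero-point energy is the vibrational energy that a molecule keeps even at absolute zero. With it included, the saddle point stands at a barrier of 9.6 kcal/mol at ωB97M-V/def2-TZVP//B3LYP-D3(BJ)/def2-SVP in the gas phase, in electronic energy with zero-point energy, above the separated molecules. Enthalpy comes next, with a barrier of 9.5 kcal/mol at ωB97M-V/def2-TZVP//B3LYP-D3(BJ)/def2-SVP in the gas phase, in enthalpy, above the separated molecules.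

Free energy is the following kind, and here we meet a barrier of 20.7 kcal/mol at ωB97M-V/def2-TZVP//B3LYP-D3(BJ)/def2-SVP in the gas phase, in free energy (harmonic, 1 atm), above the separated molecules. The barrier, counted from the separated molecules, rises by 11.7 kcal/mol when free energy (harmonic, 1 atm) takes the place of electronic energy at B3LYP-D3(BJ)/def2-SVP in the gas phase. The treatment of the low modes is the next choice, and it brings a barrier of 22.1 kcal/mol at ωB97M-V/def2-TZVP//B3LYP-D3(BJ)/def2-SVP in the gas phase, in free energy (low modes after Grimme, 1 atm), above the separated molecules. The standard state is the remaining choice, which leads to a barrier of 20.2 kcal/mol at ωB97M-V/def2-TZVP//B3LYP-D3(BJ)/def2-SVP in the gas phase, in free energy (low modes after Grimme, 1 M), above the separated molecules. The harmonic treatment at that standard state has a barrier of 18.8 kcal/mol at ωB97M-V/def2-TZVP//B3LYP-D3(BJ)/def2-SVP in the gas phase, in free energy (harmonic, 1 M), above the separated molecules.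

Where does the step lead? The geometry level reports a -88.3 kcal/mol reaction energy at B3LYP-D3(BJ)/def2-SVP in the gas phase, in electronic energy, between the minima at the two ends of the path. The path also carries a -92.7 kcal/mol reaction energy at ωB97M-V/def2-TZVP//B3LYP-D3(BJ)/def2-SVP in the gas phase, in electronic energy, between the minima at the two ends of the path. The separated molecules yield a -96.7 kcal/mol reaction energy at ωB97M-V/def2-TZVP//B3LYP-D3(BJ)/def2-SVP in the gas phase, in electronic energy, between the separate, relaxed molecules of the two sides. As for the driving force, the blind forecast of -71.0 kcal/mol for the reaction energy in electronic energy between the separate, relaxed molecules of the two sides at ωB97M-V/def2-TZVP//B3LYP-D3(BJ)/def2-SVP in the gas phase was 25.7 kcal/mol too high.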